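I look at what the forecaster looked at: `CC(C)(C)[CH:2]=[N+:5]=[N-:3].CO[C:9]#[CH:6]>>CO[C:9]1=[CH:6][N:3]=[N:5][C@@H:2]1C(C)(C)C`. Its first thought: the left-hand molecule would be a nucleophilic dipole, most reactive at its carbon. The step drawn here, read from left to right, is a 1,3-dipolar cycloaddition of a diazo compound to an alkyne. Partner A is `CC(C)(C)[CH:2]=[N+:5]=[N-:3]`, which bears C2, N3 and N5, and partner B is `[CH:6]#[C:9]OC`, which bears C6 and C9.

I read the drawing before anything else. C2 bears the tert-butyl group and one hydrogen. N5 sits between C2 and N3, and N3 is the terminal nitrogen. C9 bears the methoxy group. C6 bears a hydrogen and ends the alkyne. Two bonds form: C2-C9 and N3-C6. C2-N5 drops to a single bond, and C9-C6 drops from a triple to a double bond. The product holds a ring of five atoms. That much is certain from the structures alone.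

Now the forecast, in its order. The forecaster reasoned that the methoxy group would raise the acceptor orbital of partner B. That should weaken the interaction with the dipole. It thought the forming carbon-carbon bond would be flanked by both substituents. The forecaster concluded that these two effects would push the barrier above what a plain alkyne would give.

Then the geometry. The forecaster reasoned that C2 would engage C9 first. It expected C2-C9 to be the more developed bond, kept from getting very short by the two substituents. It expected N3-C6 to trail, joining a weakly nucleophilic nitrogen to an electron-rich terminal carbon. The forecaster reasoned that long forming bonds and an alkyne only starting to bend would make the transition state central.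

I turn to the calculation and take one item at a time. The path runs in one stage. I go to the saddle point and begin with the carbon-carbon contact. The optimised structure has a C2-C9 distance of 2.25 Å at the transition state. The forecast of 2.25 Å for C2-C9 turned out exactly right, which counts as a hit. The nitrogen-carbon contact is my next item. The same structure has an N3-C6 distance of 2.42 Å. The forecast of 2.55 Å for N3-C6 turned out 0.13 Å too long, which counts as a hit. Where do these two contacts end up? The path finishes on a C2-C9 distance of 1.50 Å at the product end of the path and an N3-C6 distance of 1.41 Å.

How far have the bonds come? I need a yardstick first: by bond order is meant the Wiberg bond order in the IAO basis, by charge the IAO charge, at B3LYP-D3(BJ)/def2-SVP. The two new bonds show a C2-C9 bond order of 0.29 at the transition state and an N3-C6 bond order of 0.22. Elsewhere in the ring I read a C2-N5 bond order of 1.31, a C9-C6 bond order of 2.49 and an N5-N3 bond order of 2.31. As shares of the whole change, C2-C9 stands at 29% of its change in bond order, and N3-C6 stands at 19% of its change in bond order. I also note a synchronicity of 0.80 at the transition state. The two forming bonds have made 24% of their change in bond order on average at the transition state. The blind forecast that the transition state would be central does not hold: the transition state is early.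

Next, the orbitals. Partner A has the HOMO of partner A at -5.7 eV at B3LYP-D3(BJ)/def2-SVP and the LUMO of partner A at -1.2 eV at B3LYP-D3(BJ)/def2-SVP. Partner B has the HOMO of partner B at -6.6 eV at B3LYP-D3(BJ)/def2-SVP and the LUMO of partner B at 1.3 eV at B3LYP-D3(BJ)/def2-SVP. The gap from the HOMO of partner A to the LUMO of partner B at B3LYP-D3(BJ)/def2-SVP, 7.0 eV, is larger than the gap from the HOMO of partner B to the LUMO of partner A at B3LYP-D3(BJ)/def2-SVP, 5.4 eV. Then the charge: partner A has given up 0.14 e of charge at the transition state, and partner B has taken up 0.14 e of charge at the transition state.

Now I need energies, and a convention for them: unless the sentence names something else, read every energy as electronic energy at ωB97M-V/def2-TZVP on geometries from B3LYP-D3(BJ)/def2-SVP in the gas phase and every barrier as measured from the complex of the two partners. What does bending the partners cost? The electronic distortion energy of partner B at B3LYP-D3(BJ)/def2-SVP in the gas phase, 10.8 kcal/mol, is smaller than that of partner A, 13.8 kcal/mol. Against that stands an electronic interaction energy of -15.8 kcal/mol between the two distorted partners at the transition state at B3LYP-D3(BJ)/def2-SVP in the gas phase. For the step from end to end I take a reaction energy of -65.0 kcal/mol between the minima at the two ends of the path, in electronic energy at ωB97M-V/def2-TZVP//B3LYP-D3(BJ)/def2-SVP in the gas phase.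

One question remains: how high is the climb? The barrier in electronic energy above the complex of the two partners in the gas phase, always with the saddle point and the minima on both sides as optimised at B3LYP-D3(BJ)/def2-SVP, comes to 13.9 kcal/mol at B3LYP-D3(BJ)/def2-SVP, 15.6 kcal/mol at M06-2X/6-311+G(d,p), 14.7 kcal/mol at M06-2X/6-31G(d), 18.2 kcal/mol at ωB97X-D/def2-TZVP and 15.8 kcal/mol at ωB97M-V/def2-TZVP. The blind forecast of 21.0 kcal/mol for the barrier in electronic energy above the complex of the two partners at ωB97M-V/def2-TZVP//B3LYP-D3(BJ)/def2-SVP in the gas phase turned out 5.2 kcal/mol too high.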